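I start with the bonds in `C/[C:6](c1cccc(C(F)(F)F)c1)=[S+:3]\[O-:9].CC(=O)[C:4]#[CH:2]>>CC(=O)[C:4]1=[CH:2][C@:6](C)(c2cccc(C(F)(F)F)c2)[S:3][O:9]1`. C6-C2 has to form, a new bond from the carbon that carries the methyl group to the alkyne carbon that carries the hydrogen. O9-C4 has to form too, a new bond from the oxygen to the alkyne carbon that carries the acetyl group. C6-S3 drops to a single bond. C2-C4 is triple on the left and double on the right. The plus on S3 and the minus on O9 are gone in the product. The product ring holds C4, C2, C6, S3 and O9, five atoms. The acetyl group, the methyl group and the ring with the trifluoromethyl group stay as drawn on both sides.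

As drawn, from left to right, this step is a 1,3-dipolar cycloaddition of a sulfine (a thiocarbonyl oxide) to an alkyne.

At the saddle point the reacting atoms form a ring of five atoms. I fix the geometry next. The saddle point and the minima on both sides were optimised at B3LYP-D3(BJ)/def2-SVP, in the gas phase. Every other level is a single point on those geometries.

So I have two open questions. What does a change of level do to the barrier of this step, and in which direction? How high is the barrier at each level?

The level is B3LYP-D3(BJ)/def2-SVP in the gas phase and the energies are given in electronic energy, unless something else is named; a barrier is counted from the separated molecules.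

I take the shifts ahead of the barriers. First comes the change of basis set alone. Set against B3LYP-D3(BJ)/def2-SVP, B3LYP-D3(BJ)/6-31G(d)//B3LYP-D3(BJ)/def2-SVP moves the barrier, counted from the separated molecules, by 0.7 kcal/mol, which counts as about the same, both in electronic energy in the gas phase. Now comes the change of functional and basis set at once. Set against B3LYP-D3(BJ)/def2-SVP, ωB97X-D/6-311+G(d,p)//B3LYP-D3(BJ)/def2-SVP raises the barrier, counted from the separated molecules, by 7.4 kcal/mol, both in electronic energy in the gas phase.

Now the barriers themselves, in the same order of levels. In the calculation, on the geometries optimised at B3LYP-D3(BJ)/def2-SVP, the saddle point's and those of the minima on both sides, the barrier in electronic energy above the separated molecules in the gas phase comes to 8.2 kcal/mol at B3LYP-D3(BJ)/def2-SVP, 7.5 kcal/mol at B3LYP-D3(BJ)/6-31G(d) and 15.6 kcal/mol at ωB97X-D/6-311+G(d,p).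

That leaves the whole step, from the two separate molecules to the ring. The calculation arrives at a reaction energy in electronic energy between the separate, relaxed molecules of the two sides at B3LYP-D3(BJ)/def2-SVP in the gas phase that comes to -61.7 kcal/mol. Next comes a reaction energy in electronic energy between the separate, relaxed molecules of the two sides at B3LYP-D3(BJ)/6-31G(d)//B3LYP-D3(BJ)/def2-SVP in the gas phase that comes to -60.1 kcal/mol. I close with a reaction energy in electronic energy between the separate, relaxed molecules of the two sides at ωB97X-D/6-311+G(d,p)//B3LYP-D3(BJ)/def2-SVP in the gas phase that comes to -58.4 kcal/mol. Outside that comparison, ωB97M-V/def2-TZVP, which benchmarks usually find more accurate, gives this step a barrier of 18.0 kcal/mol and a reaction energy of -51.7 kcal/mol on the same geometries.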